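`COC(OC)[C:3]1=[CH:9][CH2:1][N:7]1C(C)=O`

The one bond that has to break is N7-C1, and you can find it in the reaction as drawn, `COC(OC)[C:3]1=[CH:9][CH2:1][N:7]1C(C)=O>>COC(OC)/[C:3]([CH:9]=[CH2:1])=[N:7]\C(C)=O`. As drawn, from left to right, this step is a ring opening of N-acyl-2-azetines to N-acyl-1-azadienes. What can you read off the drawing? The reactant holds a four-membered ring. Going round it, you meet N7, C3, C9 and C1. N7 carries the acetyl group, C3 carries the dimethoxymethyl group, C9 bears one hydrogen, and C1 is a methylene. Now compare the two sides. N7-C3 rises to a double bond, C9-C1 rises to a double bond, and C3-C9 drops to a single bond.

So what is still open? How long is N7-C1 at the saddle point? Do the other three bonds move along with it, or does the change come in stages? Which end of the breaking bond takes up charge? And how high is the climb?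

Start with the length. The optimised reactant has an N7-C1 distance of 1.49 Å at the reactant end of the path, and the saddle point has an N7-C1 distance of 2.04 Å at the transition state. For the next numbers, bond orders are Wiberg bond orders in the IAO basis and charges are IAO charges, at B3LYP-D3(BJ)/def2-SVP. N7-C1 stands at 46% of its change in bond order at the transition state. What about the other three bonds? The same structure shows N7-C3 with a bond order of 1.35, C9-C1 with a bond order of 1.32 and C3-C9 with a bond order of 1.48. Along the path the bonds change in one stage, and the transition state is central.

Which end takes up charge, then? Set N7 with a charge of -0.17 e at the reactant end of the path beside N7 with a charge of -0.26 e at the transition state. For the other end of the bond, set C1 with a charge of -0.13 e at the reactant end of the path beside C1 with a charge of -0.11 e at the transition state.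

Now the climb. Unless something else is named, an energy here is an enthalpy at ωB97M-V/def2-TZVP on geometries from B3LYP-D3(BJ)/def2-SVP in the gas phase and a barrier is counted from the minimum at the reactant end of the path. How high is it, and how does it look across several functionals? In the calculation, one set of structures, the saddle point and the minima on both sides as optimised at B3LYP-D3(BJ)/def2-SVP, gives a barrier in enthalpy above the minimum at the reactant end of the path in the gas phase of 31.8 kcal/mol at B3LYP-D3(BJ)/def2-SVP, 30.9 kcal/mol at B3LYP/6-31G(d), 36.2 kcal/mol at M06-2X/6-31G(d), 38.0 kcal/mol at ωB97X-D/def2-SVP and 34.5 kcal/mol at ωB97M-V/def2-TZVP. Where does the step end? The calculation places the end of the path at a -11.6 kcal/mol reaction energy at ωB97M-V/def2-TZVP//B3LYP-D3(BJ)/def2-SVP in the gas phase, in enthalpy, between the minima at the two ends of the path.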